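Student: If I swap the methoxymethyl group on the alkene for a nitro group, what happens to the barrier of the azide cycloaddition, and how do the two transition states look side by side?

Start with the drawings. Both reactions use the same azide, `C[Si](C)(C)[N:4]=[N+:6]=[N-:7]`, in which N4 carries the trimethylsilyl group and N7 is the free end. The alkene is `O=[N+]([O-])[CH:8]=[CH2:1]` in the nitro member and `COC[CH:8]=[CH2:1]` in the methoxymethyl member. The group that varies sits directly on C8, an atom that gains a bond, while C1 is an unsubstituted methylene end in both alkenes. N4-C8 forms and N7-C1 forms, and the product is a ring of five atoms, `C[Si](C)(C)[N:4]1[N:6]=[N:7][CH2:1][C@@H:8]1[N+](=O)[O-]` or `COC[C@H:8]1[N:4]([Si](C)(C)C)[N:6]=[N:7][CH2:1]1`.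

From the structures alone, the forecaster reasoned that a nitro group attached straight to the double bond would pull down the empty orbital of the alkene and polarise it. It reasoned that C1 would then be a good match for attack by N7. The forecaster thought that charge building up on C8 would be stabilised by the nitro group, and that the barrier would fall further for that reason. The methoxymethyl alkene was expected to behave as an unactivated terminal olefin, and its barrier was expected to stay relatively high. The forecaster therefore expected the nitro member to react with the lower barrier.

A word on conventions: unless something else is named, an energy here is an electronic energy at ωB97M-V/def2-TZVP on geometries from B3LYP-D3(BJ)/def2-SVP in the gas phase, and a barrier is counted from the separated molecules. On the ordering of the pair, the blind forecast that the nitro member would have the lower barrier holds: the barrier in electronic energy above the separated molecules at ωB97M-V/def2-TZVP//B3LYP-D3(BJ)/def2-SVP in the gas phase for the nitro member, 17.2 kcal/mol, is lower than that for the methoxymethyl member, 22.1 kcal/mol. As for the size of the gap, the blind forecast of 6.0 kcal/mol for the gap by which the nitro member would lie below the other, both barriers taken in electronic energy above the separated molecules at ωB97M-V/def2-TZVP//B3LYP-D3(BJ)/def2-SVP in the gas phase, came out 1.1 kcal/mol too large, which counts as a hit. Put directly, the barrier in electronic energy above the separated molecules at ωB97M-V/def2-TZVP//B3LYP-D3(BJ)/def2-SVP in the gas phase of the nitro member lies 4.9 kcal/mol below that of the methoxymethyl member.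

Now the transition states, where the reacting atoms form a ring of five atoms in both members. For what comes next, by bond order is meant the Wiberg bond order in the IAO basis, at B3LYP-D3(BJ)/def2-SVP. The group stands on C8. The bond to ask about at that atom is N4-C8, and here the two members are about the same in the mean share of their change in bond order that the two forming bonds have made and the share of its change in bond order that N4-C8 has made, all at the transition state. At the other end of the alkene, the share of its change in bond order that N7-C1 has made at the transition state of the methoxymethyl member, 41%, is smaller than that at the transition state of the nitro member, 47%. On how evenly the bonds change, the synchronicity at the transition state of the methoxymethyl member, 0.95, is larger than that at the transition state of the nitro member, 0.85. Concerning where the step ends, the reaction energy in electronic energy between the separate, relaxed molecules of the two sides at ωB97M-V/def2-TZVP//B3LYP-D3(BJ)/def2-SVP in the gas phase for the methoxymethyl member, -27.4 kcal/mol, is higher than that for the nitro member, -29.1 kcal/mol. Finally, on the geometries' own method, the barrier in electronic energy above the separated molecules at B3LYP-D3(BJ)/def2-SVP in the gas phase for the methoxymethyl member, 16.5 kcal/mol, is higher than that for the nitro member, 10.1 kcal/mol.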